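Notes to self, one step: `C[C:1](=O)[CH2:3][CH2:4][C:8](N)=O>>[CH2:4]=[CH2:3].C[C:1](=O)[C:8](N)=O`.

The forecaster's first thought on seeing this: the chain should throw out its two middle carbons in a single event and stitch the two carbonyl carbons together in that same event.

Reading the drawing first. C1 is the ketone carbon with its methyl group, C8 is the amide carbon, and C3 and C4 are the two methylene carbons between them. C3-C1 and C4-C8 break, C8-C1 forms, and C4-C3 rises to a double bond. So the pair C3 and C4 leaves as `[CH2:4]=[CH2:3]`, and what stays behind is the ketone joined directly to the amide, `C[C:1](=O)[C:8](N)=O`. The reacting atoms C1, C3, C4 and C8 form a ring of four atoms at the transition state.

The forecaster pictured that ring as a four-centre exchange with no lone pair and no pi system to relay the electrons around it. It judged such an exchange to be geometrically cramped and orbitally disfavoured. The forecaster thought the ketone and amide groups would do little to help, with their pi systems roughly perpendicular to the forming bond and the amide lone pair tied up with its own carbonyl. The barrier was expected to stand above those of ordinary pericyclic fragmentations. The forecaster reasoned that trading two strong carbon-carbon single bonds for one single bond and one pi bond would make the step uphill. The forecaster argued that an uphill step should have a late transition state. At that point the breaking C3-C1 was expected to be well stretched and the forming C8-C1 was expected to be already fairly short. The forecaster guessed a figure for the barrier and for each of those two lengths.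

Now the calculation, with the ground rules for its energies: what follows is electronic energy at ωB97M-V/def2-TZVP on geometries from B3LYP-D3(BJ)/def2-SVP in the gas phase wherever nothing else is named, with each barrier counted from the minimum at the reactant end of the path.

How high is the climb? With the saddle point and the minima on both sides kept as optimised at B3LYP-D3(BJ)/def2-SVP, the barrier in electronic energy above the minimum at the reactant end of the path in the gas phase comes to 88.1 kcal/mol at B3LYP-D3(BJ)/def2-SVP, 88.6 kcal/mol at M06-2X/def2-TZVP and 90.3 kcal/mol at ωB97M-V/def2-TZVP. The blind forecast of 88.0 kcal/mol for the barrier in electronic energy above the minimum at the reactant end of the path at ωB97M-V/def2-TZVP//B3LYP-D3(BJ)/def2-SVP in the gas phase lies 2.3 kcal/mol under the calculated value.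

Across the whole step the calculation lands on a 28.5 kcal/mol reaction energy in electronic energy between the minima at the two ends of the path at ωB97M-V/def2-TZVP//B3LYP-D3(BJ)/def2-SVP in the gas phase.

On to the geometry, starting with the two bonds that must go. The reactant end has C3-C1 measuring 1.52 Å at the reactant end of the path and C4-C8 measuring 1.53 Å. The optimised transition state has C3-C1 measuring 1.72 Å at the transition state; the forecast of 2.25 Å for C3-C1 is 0.53 Å longer than the calculated value.

Then the new bond, starting from the other end of the path, where the structure has C8-C1 measuring 1.55 Å at the product end of the path. The transition state carries C8-C1 measuring 1.89 Å at the transition state, and the forecast of 2.05 Å for C8-C1 is 0.16 Å longer than the calculated value.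

For the remaining ring bond, C4-C8 at the transition state, 2.25 Å, is longer than C3-C1, 1.72 Å.

What does the motion across the saddle look like? The transition state has a single imaginary frequency of 796i cm-1. In that mode, of the stretching of the three forming and breaking bonds in the imaginary mode, C8-C1 makes up 44%, and of the stretching of the three forming and breaking bonds in the imaginary mode, C4-C8 makes up 12%.

Next the bonding itself, with its convention stated once: the bond orders are of Wiberg's kind, in the IAO basis and the charges are IAO charges, at B3LYP-D3(BJ)/def2-SVP.

The ring at this point shows a bond order of 0.49 for C8-C1 at the transition state, a bond order of 0.21 for C4-C8 and a bond order of 0.64 for C3-C1. The departing pair of carbons has a bond order of 1.25 for C4-C3.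

For the two carbonyl carbons, the reactant end has C8 with a charge of 0.43 e at the reactant end of the path and C1 with a charge of 0.40 e. The transition state has C8 with a charge of 0.35 e at the transition state and C1 with a charge of 0.31 e.

How far has each bond travelled? C4-C8 stands at 78% of its change in bond order. C8-C1 stands at 55% of its change in bond order. C3-C1 stands at 35% of its change in bond order.

On the sequence, along the path C4-C8 changes before C3-C1, and along the path the bonds change in one stage. For the three bonds as a set, the calculation reports a synchronicity of 0.81 at the transition state. On average the three forming and breaking bonds stand at 56% of their change in bond order at the transition state.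

The blind forecast that the transition state would be late does not hold: this is a central transition state.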